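In `[CH:4]#[N+:1][NH-:9]` the carbon end C4 bears one hydrogen and is joined to the central nitrogen N1, which is formally positive; the other end, N9, bears one hydrogen and the formal negative charge. In `C[C:5]#[C:3]C#N` the triple bond runs between C5, which bears a methyl group, and C3, which bears a cyano group. The product `C[c:5]1[cH:4][n:1][nH:9][c:3]1C#N` is a ring of five atoms as drawn. To reach it, C4-C5 forms and N9-C3 forms, and no bond breaks.

The forecaster reasoned that the cyano group should pull electron density out of the alkyne and make its empty orbital the partner of the filled orbital of the three-atom component. The forecaster thought that this component, unhindered and reactive, would meet the alkyne at little cost, and it expected the climb to be slight. For the reaction energy the forecaster argued that two triple bonds would be traded for a delocalised heterocycle, and that the charge-separated starting molecule would give up its high energy content.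

Before any energy is quoted its convention has to be fixed: the level is ωB97M-V/def2-TZVP//B3LYP-D3(BJ)/def2-SVP in the gas phase and the energies are given in electronic energy, unless something else is named; a barrier is counted from the separated molecules. For the bare saddle point the calculation finds a barrier of 9.2 kcal/mol in electronic energy above the separated molecules at ωB97M-V/def2-TZVP//B3LYP-D3(BJ)/def2-SVP in the gas phase. On this quantity, the blind forecast of 8.0 kcal/mol for the barrier in electronic energy above the separated molecules at ωB97M-V/def2-TZVP//B3LYP-D3(BJ)/def2-SVP in the gas phase lies 1.2 kcal/mol under the calculated value and counts as a hit. The blind forecast of -85.0 kcal/mol for the reaction energy in electronic energy between the separate, relaxed molecules of the two sides at ωB97M-V/def2-TZVP//B3LYP-D3(BJ)/def2-SVP in the gas phase lies 22.9 kcal/mol over the calculated value.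

The kind of energy is varied next. Zero-point energy is the vibrational energy that a molecule keeps even in its ground vibrational state. Including it leads to a barrier of 10.5 kcal/mol in electronic energy with zero-point energy above the separated molecules at ωB97M-V/def2-TZVP//B3LYP-D3(BJ)/def2-SVP in the gas phase. The thermal terms then lead to a barrier of 9.8 kcal/mol in enthalpy above the separated molecules at ωB97M-V/def2-TZVP//B3LYP-D3(BJ)/def2-SVP in the gas phase. With the entropy term the same saddle point stands at a barrier of 20.7 kcal/mol in free energy (harmonic, 1 atm) above the separated molecules at ωB97M-V/def2-TZVP//B3LYP-D3(BJ)/def2-SVP in the gas phase. As a shift, going from electronic energy to free energy (harmonic, 1 atm) at B3LYP-D3(BJ)/def2-SVP in the gas phase raises the barrier, counted from the separated molecules, by 11.5 kcal/mol. Treating the low modes differently yields a barrier of 20.8 kcal/mol in free energy (low modes after Grimme, 1 atm) above the separated molecules at ωB97M-V/def2-TZVP//B3LYP-D3(BJ)/def2-SVP in the gas phase. Changing the standard state yields a barrier of 18.8 kcal/mol in free energy (harmonic, 1 M) above the separated molecules at ωB97M-V/def2-TZVP//B3LYP-D3(BJ)/def2-SVP in the gas phase.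

The level of theory is the second variable: with the saddle point and the minima on both sides kept as optimised at B3LYP-D3(BJ)/def2-SVP, the barrier in electronic energy above the separated molecules in the gas phase comes to 5.9 kcal/mol at B3LYP-D3(BJ)/def2-SVP, 10.2 kcal/mol at M06-2X/def2-TZVP, 6.8 kcal/mol at PBE0-D3(BJ)/def2-TZVP, 10.9 kcal/mol at ωB97X-D/def2-TZVP and 9.2 kcal/mol at ωB97M-V/def2-TZVP. Against the level of the geometry, going from B3LYP-D3(BJ)/def2-SVP to M06-2X/def2-TZVP//B3LYP-D3(BJ)/def2-SVP, in electronic energy in the gas phase, raises the barrier, counted from the separated molecules, by 4.3 kcal/mol. Likewise, going from B3LYP-D3(BJ)/def2-SVP to PBE0-D3(BJ)/def2-TZVP//B3LYP-D3(BJ)/def2-SVP, in electronic energy in the gas phase, moves the barrier, counted from the separated molecules, by 0.9 kcal/mol, which counts as about the same. For the third functional, going from B3LYP-D3(BJ)/def2-SVP to ωB97X-D/def2-TZVP//B3LYP-D3(BJ)/def2-SVP, in electronic energy in the gas phase, raises the barrier, counted from the separated molecules, by 5.0 kcal/mol.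

The medium comes at the end. For the polar solvent, going from the gas phase to the SMD (solvation model based on density) continuum model of acetonitrile at B3LYP-D3(BJ)/def2-SVP, in electronic energy, moves the barrier, counted from the separated molecules, by 0.3 kcal/mol, which counts as about the same. For the apolar one, going from the gas phase to the SMD (solvation model based on density) continuum model of toluene at B3LYP-D3(BJ)/def2-SVP, in electronic energy, moves the barrier, counted from the separated molecules, by 0.0 kcal/mol, which counts as about the same.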